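The bonds to make and to break stand in the reaction as drawn: `c1ccccc1-n1[c:7](c(-c2nc(nc3n(nc(c23)C)-c2ccc(cc2)C)N)c(n1)C)[Cl:4].C1C[NH:5]CC1>>c1(ccc(C)cc1)-n1nc(c2c(nc(N)nc21)-c1c(C)nn([c:7]1[NH+:5]1CCCC1)-c1ccccc1)C.[Cl-:4]`. C7-N5 forms. C7-Cl4 breaks. Now I read the substrate. C7 is a carbon of a five-membered ring with two nitrogens. It carries Cl4, and its ring neighbours are the nitrogen bearing the phenyl group and the carbon joined to the fused ring system. N5 belongs to the pyrrolidine, a five-membered ring with one nitrogen, and it carries one hydrogen there. In the product N5 is bonded to C7, keeps that hydrogen and bears a positive charge. Cl4 is a chloride ion on the product side.

The step is an attack of a neutral amine at a heteroaryl carbon that bears chlorine.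

I have one saddle point and several questions. How high is it? In which kind of energy do I state it? From where do I count it? I take them one at a time. I fix the convention: counting starts at the separate molecules, with gas-phase electronic energy, where nothing else is named. Coordinates and energies were obtained with OrbMol v2, a neural network potential.

On that convention this step has a barrier that comes to 21.9 kcal/mol in electronic energy above the separate molecules. That is my bare number. The path was traced from a single initial conformer.

Now I change the kind of energy. In free energy (298 K, 1 atm, Grimme's treatment of low modes), the barrier from the isolated molecules is 17.1 kcal/mol higher than in electronic energy. I write down a barrier that comes to 39.0 kcal/mol in free energy above the separated molecules. One term needs a definition. The treatment of low modes after Grimme gives each vibration an entropy between that of a harmonic oscillator and that of a free rotor, the softer the vibration, the closer to the rotor, while zero-point energy and enthalpy stay harmonic.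

Next comes the count itself. From where is the barrier counted? Two partners offer two zeros: the separated molecules, or the pair they form. From the partners' complex the electronic barrier is 7.0 kcal/mol higher than from the separate molecules. I note a barrier that comes to 28.9 kcal/mol in electronic energy above the two partners' complex. Beside it I place a barrier that comes to 32.2 kcal/mol in free energy above the partners' complex.

One question remains: where does the step lead? The step has a reaction energy that comes to -7.6 kcal/mol in electronic energy from the first minimum to the last, with the products together as an ion pair (counted from the reactants' complex, not from the separated molecules). The potential stands in for ωB97M-V with def2-TZVPD. The energy of the saddle point was lowered by three tenths of a kcal/mol, to match DFT on like steps.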